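`C[CH2:7][OH:6].COC[C:8](c1ccc(Br)cc1)=[O:3]>>C[CH:7]=[O:6].COC[C@H:8](c1ccc(Br)cc1)[OH:3]`

`C[CH2:7][OH:6].COC[C:8](C(F)F)=[O:3]>>C[CH:7]=[O:6].COC[C@@H:8](C(F)F)[OH:3]`

As drawn, from left to right, either reaction is an uncatalysed transfer of two hydrogens from an alcohol to a carbonyl group.

The 4-bromophenyl member and the difluoromethyl member start from the same alcohol, ethanol, and from ketones that share one side: a methoxy group on a methylene carbon, with that methylene carbon joined to the carbonyl carbon C8. In ethanol, C7 is the carbon bearing the oxygen O6; it holds the hydrogen H7 and a methyl group, and O6 holds the hydrogen H6. In each ketone, C8 is double-bonded to the oxygen O3. Two bonds form in both members: H7-C8 and H6-O3. Two bonds break: H7-C7 and O6-H6. C7-O6 rises to a double bond, and C8-O3 drops to a single bond.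

The one group that is changed stands directly on C8, an atom that gains a bond to the former H7. In the 4-bromophenyl member it is a benzene ring, joined to C8 through one ring carbon, with a bromine on the ring carbon opposite. In the difluoromethyl member it is a single carbon bearing two fluorines and one hydrogen.

Ethanol becomes acetaldehyde in both members. Each ketone becomes a secondary alcohol, with the former H7 on C8 and the former H6 on O3. C8 then carries four different groups, and each product is drawn as a single mirror-image form.

All barriers here are electronic energies from one level, B3LYP-D3(BJ)/def2-SVP; at 1.0 kcal/mol or less a gap counts as too close to call; one set of geometries, from the gas phase, serves both media; both members' barriers are counted from the separated molecules.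

In the gas phase the calculation gives 21.6 kcal/mol for the 4-bromophenyl member and 15.4 kcal/mol for the difluoromethyl member; the gap is 6.2 kcal/mol, and the lower barrier is the difluoromethyl member's.

The 4-bromophenyl member comes to a barrier of 22.7 kcal/mol in a conductor-like polarizable continuum model of toluene, the difluoromethyl member to one of 16.7 kcal/mol; the difluoromethyl member's is the lower by 6.0 kcal/mol.

The barriers move by +1.1 kcal/mol for the 4-bromophenyl member and by +1.3 kcal/mol for the difluoromethyl member between the gas phase and the conductor-like model of toluene; with its sign, as the difluoromethyl member's barrier less the 4-bromophenyl member's, the gap reads -6.2 kcal/mol and then -6.0 kcal/mol: a move of 0.2 kcal/mol.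

Among 271 counted pairs that 267 reactions of the class form, a gap moves by 0.2 kcal/mol in the median where a barrier moves by 1.4 kcal/mol (sizes alone), and by 0.5 kcal/mol or less in eight pairs of ten; 163 of the pairs have a gap that is called in the gas phase: in the conductor-like model of toluene the order is kept in 144 of these, turned round in none and too close to call in 19; this pair is one of those counted.

Turning to a further pair of the class, what the gap is in the gas phase serves as the estimate in the conductor-like model of toluene, and eight of ten stay within 0.5 kcal/mol of that; against a gap's 0.2 kcal/mol, a barrier's own median move is 1.4 kcal/mol: twice as much or more; these numbers leave aside how near the continuum model comes to the truth.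

This pair's own move of the gap, 0.2 kcal/mol, lies within the 0.5 kcal/mol that covers eight cases of ten; the order of the two holds, with the difluoromethyl member the lower in the gas phase as in the conductor-like model of toluene.

How often such an estimate holds was counted on some computed cases of the class; for further cases it may hold less often.

The gas-phase barriers are better taken from ωB97M-V/def2-TZVP, which on the same geometries gives 29.7 kcal/mol for the 4-bromophenyl member and 25.1 kcal/mol for the difluoromethyl member.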